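`C[C:4]1=[C:3](c2cccc(C#N)c2)[CH2:5]S[CH2:1]1>>C[c:4]1[c:3](-c2cccc(C#N)c2)[cH:5]s[cH:1]1.[H][H]`

`CC(C)C[C:3]1=[C:4](C)[CH2:1]S[CH2:5]1>>CC(C)C[c:3]1[c:4](C)[cH:1]s[cH:5]1.[H][H]`

Each of the two reactions drawn here, read from left to right, is a loss of dihydrogen from a five-membered ring (a 1,4-elimination across the ring).

The ring is the same in the 3-cyanophenyl member and the isobutyl member: five atoms, one sulfur and four carbons. The sulfur is bonded to the two methylene carbons, C1 and C5, and the ring double bond joins C3 and C4. C4 carries a methyl group in both molecules. The bond changes as drawn are also shared. H5-C5 and C1-H1 break, and H5-H1 forms. In the ring, C3-C4 drops to a single bond, and C5-C3 and C4-C1 rise to double bonds.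

The one group that is changed stands on C3. In the 3-cyanophenyl member it is a benzene ring, joined to C3 through one of its ring carbons, with a cyano group at the meta position to that link. In the isobutyl member it is a branched chain of four carbons, joined to C3 through its methylene carbon. C3 has no hydrogen to give up, but its ring bonds change, and it is bonded directly to C5, one of the two carbons that lose a hydrogen. The cyano group lies further off, out on the benzene ring. Each member gives a thiophene with the methyl group on C4 and the varied group still on C3, plus one molecule of dihydrogen.

Which barrier is the lower is said only for gaps over 1.0 kcal/mol; the kind of energy and the level stay the same throughout: electronic energy, at B3LYP-D3(BJ)/def2-SVP; both members' barriers are counted from the reactant at its lowest located minimum; no structure is optimised anew in the solvent model: the geometries are the gas-phase ones. In the gas phase the calculation gives 59.3 kcal/mol for the 3-cyanophenyl member and 60.4 kcal/mol for the isobutyl member; the gap is 1.1 kcal/mol, and the lower barrier is the 3-cyanophenyl member's. The 3-cyanophenyl member's barrier stands at 59.8 kcal/mol and the isobutyl member's at 60.7 kcal/mol in a conductor-like polarizable continuum model of acetonitrile; at 0.9 kcal/mol apart the two are too close to call. The barriers move by +0.5 kcal/mol for the 3-cyanophenyl member and by +0.3 kcal/mol for the isobutyl member between the gas phase and the conductor-like model of acetonitrile; the isobutyl member's barrier less the 3-cyanophenyl member's makes a gap of +1.1 kcal/mol before the change and of +0.9 kcal/mol after, a move of 0.2 kcal/mol. Over 245 counted pairs, made of 213 reactions of this class, the sizes of the moves have these medians: 0.5 kcal/mol for a barrier, 0.1 kcal/mol for a gap; for eight of ten gaps the move is 0.2 kcal/mol or less; the order that is called in the gas phase, in 72 pairs, stands in the conductor-like model of acetonitrile in 64, is turned round in none and is too close to call in 8; the count takes in this pair too. If a further pair of this class is in question, the gap in the conductor-like model of acetonitrile is usually found within 0.2 kcal/mol of the gap in the gas phase; a single barrier is another matter: its median move, 0.5 kcal/mol, is at least twice the gap's, 0.1 kcal/mol; the 0.2 kcal/mol comes from the spread of the gaps' moves and says nothing of the error of the continuum model. Here the gap moves by 0.2 kcal/mol, which is within the allowance of 0.2 kcal/mol; the order of the two is called in the gas phase and too close to call in the conductor-like model of acetonitrile.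

How often such an estimate holds was counted on some computed cases of the class; for further cases it may hold less often.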